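Which carbon of the alkyne ends up bonded to which end of the nitrile imine, and how high is the barrier each way round?

Good question; let us begin with the drawings, before any energy comes in. The small partner is `[CH:1]#[N+:2][NH-:9]`. Its chain has three heavy atoms: C1 at one end carries a single hydrogen, N2 in the middle carries the formal positive charge and no hydrogen, and N9 at the other end carries a single hydrogen and the formal negative charge. Neither end bears any other group. The alkyne is `C[C:3]#[C:4]c1cccc(F)c1`. Its two triple-bonded carbons are different: C3 carries a methyl group, and C4 carries a benzene ring with a fluorine in the meta position.

Now picture the two ends of the chain reaching for the two alkyne carbons. C1 and N9 each need one partner, and C3 and C4 offer exactly two places, which leaves two ways of pairing them. Both pairings close a five-membered ring with two adjacent nitrogens.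

Take path 2 to begin with, drawn as `[CH:1]#[N+:2][NH-:9].C[C:3]#[C:4]c1cccc(F)c1>>C[c:3]1[nH:9][n:2][cH:1][c:4]1-c1cccc(F)c1`. Here C1-C4 forms and N9-C3 forms. In the product the methyl-bearing carbon is bonded to N9, and the aryl-bearing carbon is bonded to C1. Path 1, drawn as `[CH:1]#[N+:2][NH-:9].C[C:3]#[C:4]c1cccc(F)c1>>C[c:3]1[cH:1][n:2][nH:9][c:4]1-c1cccc(F)c1`, pairs the atoms the other way: C1-C3 forms and N9-C4 forms. In that product the aryl-bearing carbon is bonded to N9, and the methyl-bearing carbon is bonded to C1.

What could one say from the structures alone? The forecaster reasoned that the carbon end of the dipole would be its more nucleophilic end. It reasoned that the aryl ring would polarize the empty alkyne orbital toward the methyl-bearing C3. That pairing should put C1 on C3 and N9 on C4. The forecaster argued that C4 would then carry the developing partial radical or anionic character, and that the fluorinated ring would delocalize it. The forecaster expected that path 1 would have the lower barrier.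

The level is ωB97M-V/def2-TZVP//B3LYP-D3(BJ)/def2-SVP in the gas phase, the energies are given in electronic energy and a barrier is counted from the separated molecules, unless something else is named. On the barriers of the two paths, the blind forecast that path 1 would have the lower barrier does not hold: the barrier in electronic energy above the separated molecules at ωB97M-V/def2-TZVP//B3LYP-D3(BJ)/def2-SVP in the gas phase on path 2, 10.9 kcal/mol, and that on path 1, 11.1 kcal/mol, are about the same. The barrier in electronic energy above the separated molecules at ωB97M-V/def2-TZVP//B3LYP-D3(BJ)/def2-SVP in the gas phase of path 1 and that of path 2 lie 0.2 kcal/mol apart, which counts as about the same. Path 2 and path 1 lie too close to name a winner.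

What do the two transition states look like, then? At each one the reacting atoms form a ring of five atoms. To follow the bonding, note that charges are IAO charges and bond orders are Wiberg bond orders in the IAO basis, at B3LYP-D3(BJ)/def2-SVP. The transition state is early in both paths.

Look at the two forming bonds on each path in turn. C1-C4 and N9-C3 are about equally far along at the transition state of path 2, and the optimised structure has a synchronicity of 0.93 at the transition state of path 2. At the transition state of path 1, C1-C3 and N9-C4 are about equally far along, and its structure shows a synchronicity of 0.88 at the transition state of path 1. Set side by side, the two paths are about the same in the mean share of their change in bond order that the two forming bonds have made, the charge on C1 and the charge on N9, all at the transition state.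

What remains to compare? The alkyne carbons, whose partners swap between the paths. On them the calculation has -0.09 e on C4 at the transition state of path 2 and 0.00 e on C3. The same two carbons carry -0.05 e on C3 at the transition state of path 1 and -0.06 e on C4.

Next, the other end of the reaction, the two products. Here the reaction energy in electronic energy between the separate, relaxed molecules of the two sides at ωB97M-V/def2-TZVP//B3LYP-D3(BJ)/def2-SVP in the gas phase on path 2, -109.3 kcal/mol, is lower than that on path 1, -107.9 kcal/mol.

One more check is open to you: the same barriers with the method that gave the geometries. The barrier in electronic energy above the separated molecules at B3LYP-D3(BJ)/def2-SVP in the gas phase on path 2, 8.4 kcal/mol, and that on path 1, 8.0 kcal/mol, are about the same.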